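What lay open before the forecast was the drawing alone: two structures, their labelled atoms and the bonds that change, along with the level and the medium asked for. Its view stopped there, and every number of the calculation lay outside it. The reaction as drawn is `C[C:1]1=[N+:8]([O-:9])CCC1.COC(=O)C[C:4]#[CH:7]>>COC(=O)C[C:4]1=[CH:7][O:9][N:8]2CCC[C@@:1]21C`. The step drawn here, read from left to right, is a 1,3-dipolar cycloaddition of a nitrone to an alkyne. Partner A is `C[C:1]1=[N+:8]([O-:9])CCC1`, which bears C1, N8 and O9, and partner B is `[CH:7]#[C:4]CC(=O)OC`, which bears C4 and C7.

Partner A is a five-membered ring. Within it C1 bears a methyl group and is double-bonded to N8, which is drawn positive and holds O9, drawn negative. Partner B is a terminal alkyne: C7 carries the hydrogen, and C4 carries a methylene that leads on to the methyl ester. Two bonds form, C1-C4 and O9-C7. C1-N8 drops to a single bond, and the triple bond between C4 and C7 is drawn double in the product. The product has two fused rings that share C1 and N8, and C1 ends up bonded to N8, C4, the methyl group and a ring carbon.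

From these structures the forecaster reasoned about the barrier by way of the alkyne. It thought that the methylene would insulate the ester group from the triple bond. The ester group should then activate only weakly by induction, and the alkyne should behave as essentially unactivated. The forecaster argued that the linear carbons would have to bend at a price in distortion energy. The forecaster reasoned that the bond to C4 would be made at the substituted alkyne carbon. The new bond at C1 would create a quaternary stereocentre, and that bond should lag. The oxygen would be the more nucleophilic end of the dipole and should attack the free terminus C7, so O9-C7 should be the more advanced of the two. From all this the forecaster inferred a barrier for the step and expected a length for each forming bond, with O9-C7 the shorter. The forecaster judged the step to be strongly exergonic, with two sigma bonds formed at the cost of two pi bonds. It concluded that the transition state should be reached with both distances still beyond their final lengths, and that this would make it early.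

In the calculation, the path runs in one stage, and the saddle point is the place to look at the two forming bonds. Take the contact at C1: the optimised structure has a C1-C4 distance of 2.28 Å at the transition state. The forecast of 2.35 Å for C1-C4 is 0.07 Å longer than the calculated value and counts as a hit. At the oxygen end stands an O9-C7 distance of 2.01 Å. The forecast of 2.15 Å for O9-C7 is 0.14 Å longer than the calculated value and counts as a hit. For scale, the path ends with a C1-C4 distance of 1.52 Å at the product end of the path and an O9-C7 distance of 1.35 Å.

The next measure is the bond order, and by bond order is meant the Wiberg bond order in the IAO basis, by charge the IAO charge, at B3LYP-D3(BJ)/def2-SVP. The two new contacts carry a bond order of 0.31 for C1-C4 at the transition state and a bond order of 0.37 for O9-C7. The bonds that the partners bring with them stand at a bond order of 1.34 for C1-N8, a bond order of 2.46 for C4-C7 and a bond order of 1.21 for N8-O9. Set against the whole change along the path, C1-C4 has covered 32% of the way to its product bond order, and O9-C7 has covered 33% of the way to its product bond order. O9-C7 and C1-C4 are about equally far along at the transition state, and on average the two forming bonds stand at 32% of their change in bond order at the transition state. On the look of the transition state, the blind forecast that the transition state would be early holds: this is an early transition state.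

Electrons come next. Between the frontier orbitals of the two partners, the gap from the HOMO of partner B to the LUMO of partner A at B3LYP-D3(BJ)/def2-SVP, 7.3 eV, is larger than the gap from the HOMO of partner A to the LUMO of partner B at B3LYP-D3(BJ)/def2-SVP, 5.6 eV. At the saddle point itself, partner A has given up 0.09 e of charge at the transition state, and partner B has taken up 0.09 e of charge at the transition state.

Energies remain to be set out, and unless something else is named, barriers are counted from the complex of the two partners and given in free energy (harmonic, 1 atm), in the gas phase, at ωB97M-V/def2-TZVP//B3LYP-D3(BJ)/def2-SVP. One account divides the climb into the cost of reshaping each partner and the attraction between the reshaped pair. The 15.7 kcal/mol of electronic energy to distort partner A, the 14.5 kcal/mol of electronic energy to distort partner B and the electronic interaction energy of -21.4 kcal/mol between them add up to the barrier of 8.8 kcal/mol in electronic energy above the separated molecules at B3LYP-D3(BJ)/def2-SVP in the gas phase. Across the step as a whole, the calculation arrives at a reaction energy of -31.7 kcal/mol in free energy (harmonic, 1 atm) between the minima at the two ends of the path at ωB97M-V/def2-TZVP//B3LYP-D3(BJ)/def2-SVP in the gas phase. The step itself faces a barrier that comes to 27.4 kcal/mol in free energy (harmonic, 1 atm) above the complex of the two partners at ωB97M-V/def2-TZVP//B3LYP-D3(BJ)/def2-SVP in the gas phase. The blind forecast of 25.0 kcal/mol for the barrier in free energy (harmonic, 1 atm) above the complex of the two partners at ωB97M-V/def2-TZVP//B3LYP-D3(BJ)/def2-SVP in the gas phase lies 2.4 kcal/mol under the calculated value.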